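`CC(=O)[N-:1][N+:3](C)=[CH2:9].Fc1cc(F)cc([C:7]#[CH:5])c1`

Bonds to make: C9-C5 and N1-C7. Bonds to break outright: none. Everything has to be read off this drawing: `CC(=O)[N-:1][N+:3](C)=[CH2:9].Fc1cc(F)cc([C:7]#[CH:5])c1>>CC(=O)[N:1]1[N:3](C)[CH2:9][CH:5]=[C:7]1c1cc(F)cc(F)c1`. As drawn, from left to right, this step is a 1,3-dipolar cycloaddition of an azomethine imine to an alkyne.

Start with the azomethine imine on the left. N1 carries the formal negative charge and is bonded to the carbonyl carbon of an acetyl group and to N3. N3 carries the formal positive charge and a methyl group, and it has a double bond to C9, a methylene end with two hydrogens. The other partner is a terminal alkyne. C5 is its end carbon, with one hydrogen. C7 is the inner carbon, and it bears the aryl ring, a phenyl with fluorine at both positions meta to the alkyne.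

The pairing as drawn: the methylene carbon C9 bonds to the hydrogen-bearing end C5, and the negatively charged N1 bonds to the aryl-bearing C7. In the same step, C9-N3 drops to a single bond and C5-C7 drops to a double bond.

What is new in the product is a five-membered ring that contains the nitrogen-nitrogen bond, and both formal charges are gone. C9 is now a ring methylene, C5 is a ring alkene carbon with its one hydrogen, and C7 is the alkene carbon that holds both the aryl ring and N1.

The geometries come from B3LYP-D3(BJ)/def2-SVP; the barriers, electronic energies in the gas phase, count from the separated molecules. -0.6 kcal/mol: by so much this step's barrier moves from M06-2X/def2-TZVP, 9.8 kcal/mol, to ωB97M-V/def2-TZVP, 9.2 kcal/mol. The moves of 392 steps computed alike in its class have the median -1.1 kcal/mol; eight of ten moves range from -1.6 kcal/mol to -0.5 kcal/mol: this step lies inside that span. For a next step computed alike, put the ωB97M-V/def2-TZVP barrier at the M06-2X/def2-TZVP barrier plus the class's median, allowance 0.6 kcal/mol: in the class itself that held for eight of ten or more of the steps. Left as they are, this step's two barriers are 0.6 kcal/mol apart; after the median is added the sum, 8.7 kcal/mol, stands 0.5 kcal/mol away, within the allowance. This step is itself among the 392 steps counted.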